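`C/[N:6]=[C:5](C(F)F)/[CH:3]=[CH:4]\[O:7][SiH:8](C)C>>C[N:6](/[C:5](C(F)F)=[CH:3]\[CH:4]=[O:7])[SiH:8](C)C`

`C/[N:6]=[C:5](CC#N)/[CH:3]=[CH:4]\[O:7][SiH:8](C)C>>C[N:6](/[C:5](CC#N)=[CH:3]\[CH:4]=[O:7])[SiH:8](C)C`

The two reactions drawn here belong to one class: read from left to right, each is a 1,5-shift of a silyl group from oxygen to nitrogen.

One change separates the two drawings: the group on C5, a difluoromethyl group in the difluoromethyl member and a cyanomethyl group in the cyanomethyl member. All the other atoms are identical. Each reactant is an open chain with an imine at one end and a silyl enol ether at the other, linked through C5-C3. N6 bears a methyl group and is double-bonded to C5; C3 is double-bonded to C4; C4 is joined to O7, and O7 to Si8, which bears one hydrogen and two methyl groups.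

In both members N6-Si8 forms and O7-Si8 breaks, so the dimethylsilyl group ends up on N6. Along the chain, N6-C5 drops to a single bond, C5-C3 rises to a double bond, C3-C4 drops to a single bond and C4-O7 rises to a double bond.

The changed group sits next to a reacting atom: C5 is in neither of the two bonds that form or break, and it is directly bonded to N6, the atom that gains Si8. O7 lies three bonds away from C5.

Each product is an enamine and an aldehyde in one chain: N6 bears the methyl group, the dimethylsilyl group and C5, and C4 is the aldehyde carbon.

A barrier means, for both members, the height above the reactant at its lowest located minimum; two barriers that lie 1.0 kcal/mol or less apart count as too close to call; one set of geometries, from B3LYP-D3(BJ)/def2-SVP, serves both levels; every barrier below is an electronic energy in the gas phase.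

At M06-2X/def2-TZVP the barrier is 4.8 kcal/mol for the difluoromethyl member and 8.4 kcal/mol for the cyanomethyl member: the difluoromethyl member has the lower one, by 3.6 kcal/mol.

For the difluoromethyl member the barrier at ωB97M-V/def2-TZVP is 4.1 kcal/mol, for the cyanomethyl member it is 6.9 kcal/mol, a gap of 2.8 kcal/mol with the difluoromethyl member as the lower.

With the change of level the difluoromethyl member's barrier moves by -0.7 kcal/mol and the cyanomethyl member's by -1.5 kcal/mol; taken as the cyanomethyl member's barrier less the difluoromethyl member's, the gap is +3.6 kcal/mol at M06-2X/def2-TZVP and +2.8 kcal/mol at ωB97M-V/def2-TZVP, a move of 0.8 kcal/mol.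

For the 72 pairs counted in this class, which 62 reactions make up, 1.3 kcal/mol is the median size of a barrier's move and 0.4 kcal/mol that of a gap's; eight of ten gaps move by 0.7 kcal/mol or less; the order that is called at M06-2X/def2-TZVP, in 51 pairs, stands at ωB97M-V/def2-TZVP in 50, is turned round in none and is too close to call in 1; the count holds this pair too.

Should a further pair of this class come up, take the gap at M06-2X/def2-TZVP as the estimate of the gap at ωB97M-V/def2-TZVP, usually to within 0.7 kcal/mol; a barrier by itself moves by 1.3 kcal/mol in the median, at least twice as far as a gap (0.4 kcal/mol); the 0.7 kcal/mol comes from the spread of the gaps' moves and holds nothing of the error of either level.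

Worked on this pair: a move of 0.8 kcal/mol, beyond the 0.7 kcal/mol that eight of ten keep; the pair's order holds: the difluoromethyl member has the lower barrier at M06-2X/def2-TZVP and at ωB97M-V/def2-TZVP.

How often such an estimate holds was counted on some computed cases of the class; for further cases it may hold less often.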